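What happens in this step from start to finish, and how high is its barrier?

Start with the drawing: `COC(=O)O[C:6]1=[C:4](C#N)[C@@H:9]2O[C@H:3]1[CH:1]=[CH:8]2>>COC(=O)O[c:6]1[c:4](C#N)[cH:9]o[cH:3]1.[CH:8]#[CH:1]`. C6 carries the carbonate oxygen, and C4 beside it carries the cyano group. C3 stands next to C6, and C9 stands next to C4. The ring oxygen bridges C3 and C9, and each of these two carbons holds one hydrogen. C1 and C8 form the other bridge, with one hydrogen on each. C9-C8 breaks and C3-C1 breaks, which frees C1 and C8 as `C#C` and leaves `COC(=O)Oc1cocc1C#N`.

As drawn, from left to right, this step is a retro-Diels-Alder loss of an alkyne from a 7-oxanorbornadiene to a furan.

Before any numbers, consider what a forecaster made of these structures. The forecaster pictured one stage through a single transition state, with both bridging bonds stretched. The forecaster reasoned, mistakenly, that the cyano group on C4 should take up electron density left at C9 as C9-C8 stretches; C4 is the middle carbon of the allyl unit, so conjugation would carry that density to C6, not into the cyano group. On that mistaken premise, the forecaster reasoned that the carbonate on C6 should offer less help to C3, so C9-C8 should change before C3-C1. The transition state should be central, with the bonds stretched and the furan and the triple bond only partly developed. The forecaster reasoned that the gain from forming the furan should set the height of the barrier.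

Now let us walk the path from the reactant end. Energies are given in electronic energy at B3LYP-D3(BJ)/def2-SVP in the gas phase, unless something else is named, and a barrier is counted from the minimum at the reactant end of the path. Here by bond order is meant the Wiberg bond order in the IAO basis.

Take the bridging bonds C9-C8 and C3-C1: 3% into the stretch of the path in which the bonds change, the electronic energy at B3LYP-D3(BJ)/def2-SVP in the gas phase stands at 6.6 kcal/mol above the minimum at the reactant end of the path; C9-C8 is 1.65 Å long (bond order 0.92), C3-C1 is 1.68 Å long (0.89). Now stay with C9-C8 and C3-C1: 49% into that stretch the energy stands at 39.0 kcal/mol; C9-C8 is 2.08 Å long (bond order 0.47), C3-C1 is 2.15 Å long (0.42).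

At 49% of that stretch the path is not yet at its end: the energy there lies 25.1 kcal/mol above the minimum at the product end of the path. The calculation gives a 13.9 kcal/mol reaction energy in electronic energy between the minima at the two ends of the path at B3LYP-D3(BJ)/def2-SVP in the gas phase.

Where does the transition state lie? The transition state lies at 53% of the stretch of the path in which the bonds change. The blind forecast that the transition state would be central does not hold: the two breaking bonds have made 61% of their change in bond order at the transition state, on average: by that measure (under 40% early, over 60% late) it is late; where it lies on the way, in per cent of the stretch, is another measure.

And do C9-C8 and C3-C1 change together or one after the other? C9-C8 reaches half of its change at 47% of the stretch of the path in which the bonds change, and C3-C1 reaches half of its change at 44% of that stretch. The blind forecast that C9-C8 would change before C3-C1 along the path stays open: the calculation does not settle it.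

As to the shape of the path, the forecast that the path would run in one stage holds: the path runs in one stage.

So how high is the climb? The climb comes out as a barrier of 43.9 kcal/mol in electronic energy above the minimum at the reactant end of the path at ωB97M-V/def2-TZVP//B3LYP-D3(BJ)/def2-SVP in the gas phase. The path itself has a barrier of 39.3 kcal/mol in electronic energy above the minimum at the reactant end of the path at B3LYP-D3(BJ)/def2-SVP in the gas phase. The blind forecast of 29.0 kcal/mol for the barrier in electronic energy above the minimum at the reactant end of the path at B3LYP-D3(BJ)/def2-SVP in the gas phase lies 10.3 kcal/mol under the calculated value.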